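`N[C:9]([C:4](=[O:1])[NH:7]N)=[CH2:3]`

C4 carries the carbonyl oxygen O1 and the nitrogen N7, and its neighbour C9 carries an amino group and the methylene end C3: `N[C:9]([C:4](=[O:1])[NH:7]N)=[CH2:3]>>N[C:9](=[C:4]=[O:1])[CH2:3][NH:7]N`. What changes in this step is this: a carbon-nitrogen bond forms, a carbon-nitrogen bond breaks, a carbon-carbon single bond becomes a double bond and a carbon-carbon double bond becomes a single bond; the class of this step holds steps that start from one molecule, taken from two public data sets and computed anew, that share one pattern of such changes with it. The sorting looks at the changing bonds and at which of them share an atom, at nothing beyond in the molecule; the members hold up to 9 non-hydrogen atoms.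

What is the starting molecule? Drawn as `[CH2:3]=[C:9](N)[C:4](=[O:1])[NH:7]N`, it is a hydrazide: N7 bears one hydrogen and a terminal amino group, and its bond to C4 is the amide link. C9 is an alkene carbon between C4 and C3, and the amino group on it makes the double bond to C3 part of an enamine.

Which bonds change, and between which atoms? N7-C3 forms, and N7-C4 breaks. N7 is the atom shared by these two carbon-nitrogen bonds, with C3 and C4 at their other ends. C9-C3 drops to a single bond, and C4-C9 rises to a double bond. Four of the five labelled atoms form a ring at the saddle point, and the other labelled atom lies outside it.

What is new in the product? In `N[NH:7][CH2:3][C:9](N)=[C:4]=[O:1]`, a ketene, C4 bears only O1 and C9, and C3 is a methylene carbon that bears N7 with its terminal amino group.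

The two barriers told here count from the minimum at the reactant end of the path; in this class one molecule passes through the saddle point; all at B3LYP-D3(BJ)/def2-SVP in the gas phase, the geometries and harmonic frequencies too. The energy that vibrations keep at absolute zero, the zero-point energy, differs between starting point and saddle point: that difference is added to the electronic barrier. With zero-point energy the barrier of this step reads 65.2 kcal/mol, in electronic energy 66.3 kcal/mol: they differ by the correction, -1.1 kcal/mol. Among 165 steps of this class the correction runs from -2.9 kcal/mol to -1.1 kcal/mol in four cases of five, with -1.8 kcal/mol as its median; the step told here lies at the upper end of that range. The rule to carry over: electronic barrier less 1.8 kcal/mol gives the barrier with zero-point energy, within 1.1 kcal/mol for at least four in five counted steps. Applied here the rule yields 64.5 kcal/mol, the calculation 65.2 kcal/mol; that leaves 0.7 kcal/mol, which is inside the margin.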